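Two molecules meet here: `C=C(F)C=O` and `C=COCC`. In `F[C:1](=[CH2:8])[CH:4]=[O:7]` the fluorine sits on C1, which carries the methylene end C8 on one side and the aldehyde carbon C4 with its oxygen O7 on the other. In `CCO[CH:5]=[CH2:3]` the ethoxy group sits on C5, and C3 is the free methylene end of that double bond.

Which bonds must change to reach `CCO[C@@H:5]1[CH2:3][CH2:8][C:1](F)=[CH:4][O:7]1`? C8-C3 forms and O7-C5 forms, and a ring closes. C8-C1, C4-O7 and C3-C5 each drop to a single bond, while C1-C4 rises to a double bond. The fluorine stays on C1 and the ethoxy group stays on C5, now next to the ring oxygen. At the transition state the reacting atoms form a ring of six atoms, and the arrangement is exo.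

How high is the saddle point, and above what? A barrier needs a convention before it can be quoted: barriers are counted from the separated molecules; unless something else is named they are given in electronic energy, in the gas phase, at ωB97M-V/def2-TZVP//B3LYP-D3(BJ)/def2-SVP.

What does the climb come to under that convention? The calculation gives a barrier in electronic energy above the separated molecules at ωB97M-V/def2-TZVP//B3LYP-D3(BJ)/def2-SVP in the gas phase that comes to 20.5 kcal/mol.

Is this the number for every starting point? What does the count give when it begins where the two molecules already lie side by side? For this other beginning the computed value is a barrier in electronic energy above the complex of the two partners at ωB97M-V/def2-TZVP//B3LYP-D3(BJ)/def2-SVP in the gas phase that comes to 23.0 kcal/mol.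

How far apart do the two zeros lie at the level of the geometry itself? There, counted from the complex of the two partners the barrier in electronic energy at B3LYP-D3(BJ)/def2-SVP in the gas phase is 4.8 kcal/mol higher than counted from the separated molecules. One caution: in a basis of this size each partner borrows the other's basis functions once the two are close, which lowers the complex and the transition state by a few kcal/mol against the separated molecules (basis-set superposition).

What do other levels make of the same geometries? Set side by side, keeping the structures of the saddle point and of the minima on both sides as B3LYP-D3(BJ)/def2-SVP gave them, the barrier in electronic energy above the separated molecules in the gas phase is 12.2 kcal/mol at B3LYP-D3(BJ)/def2-SVP, 11.8 kcal/mol at B3LYP-D3(BJ)/6-31G(d), 17.9 kcal/mol at M06-2X/6-311+G(d,p), 20.1 kcal/mol at ωB97X-D/def2-TZVP and 20.5 kcal/mol at ωB97M-V/def2-TZVP.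

How does each stand against the geometry's own level? For the other small basis, going from B3LYP-D3(BJ)/def2-SVP to B3LYP-D3(BJ)/6-31G(d)//B3LYP-D3(BJ)/def2-SVP, in electronic energy in the gas phase, moves the barrier, counted from the separated molecules, by 0.4 kcal/mol, which counts as about the same. With another functional, going from B3LYP-D3(BJ)/def2-SVP to M06-2X/6-311+G(d,p)//B3LYP-D3(BJ)/def2-SVP, in electronic energy in the gas phase, raises the barrier, counted from the separated molecules, by 5.7 kcal/mol. Finally, going from B3LYP-D3(BJ)/def2-SVP to ωB97X-D/def2-TZVP//B3LYP-D3(BJ)/def2-SVP, in electronic energy in the gas phase, raises the barrier, counted from the separated molecules, by 7.9 kcal/mol.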